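Let us put the partners on the board and read them as drawn. The diene is `[CH2:2]=[CH:8][CH:1]=[CH2:9]`. The aldehyde of the 3-furyl member is `c1cc(C[CH:4]=[O:5])co1`, and the dimethylcarbamoyl member has `CN(C)C(=O)C[CH:4]=[O:5]` in its place. On the aldehyde side the reacting atoms are C4 and O5. C4 carries a hydrogen and a methylene, and that methylene carries the varied group: the 3-furyl ring in one member, the dimethylcarbamoyl group in the other. The one change therefore sits one carbon away from C4, and everything else on the board stays as it is.

Now the reaction itself, here for the 3-furyl member: `[CH2:2]=[CH:8][CH:1]=[CH2:9].c1cc(C[CH:4]=[O:5])co1>>c1cc(C[C@@H:4]2[CH2:2][CH:8]=[CH:1][CH2:9][O:5]2)co1`. C2-C4 forms and C9-O5 forms, which closes a six-membered ring. C8-C1 rises to a double bond, and C2-C8, C1-C9 and C4-O5 drop to single bonds.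

What would one expect from these structures alone? The forecaster reasoned that the saturated methylene would shut off conjugation with the aldehyde. It reasoned that the varied group could then reach C4 only through the bonds or through space. The forecaster argued that the amide carbonyl would pull electron density inductively and make C4 a slightly stronger electrophile. It thought that the polar amide could also turn its carbonyl oxygen toward a developing positive charge on C4. The forecaster judged that the 3-furyl ring would be close to neutral at this distance and would offer C4 no activation. The forecaster expected the dimethylcarbamoyl member to have the lower barrier. It guessed a size for the gap as well.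

The setting, unless another is named: electronic energy, ωB97M-V/def2-TZVP//B3LYP-D3(BJ)/def2-SVP, the gas phase, with a barrier measured from the separated molecules. On the order of the two members: the blind forecast that the dimethylcarbamoyl member would have the lower barrier holds: the barrier in electronic energy above the separated molecules at ωB97M-V/def2-TZVP//B3LYP-D3(BJ)/def2-SVP in the gas phase for the 3-furyl member, 25.4 kcal/mol, is higher than that for the dimethylcarbamoyl member, 23.7 kcal/mol. The blind forecast of 1.5 kcal/mol for the gap by which the dimethylcarbamoyl member would lie below the other, both barriers taken in electronic energy above the separated molecules at ωB97M-V/def2-TZVP//B3LYP-D3(BJ)/def2-SVP in the gas phase, came out 0.2 kcal/mol too small, which counts as a hit.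

Written as one number for the one change in structure, the barrier in electronic energy above the separated molecules at ωB97M-V/def2-TZVP//B3LYP-D3(BJ)/def2-SVP in the gas phase of the 3-furyl member lies 1.7 kcal/mol above that of the dimethylcarbamoyl member.

Now we look at each transition state. In both members the reacting atoms form a ring of six atoms, on the exo path. The varied group stands one carbon away from C4. The bond to ask about is C2-C4, then C9-O5, and then the charges on the atoms that these bonds join. The charges are IAO charges and the bond orders are of Wiberg's kind, in the IAO basis, at B3LYP-D3(BJ)/def2-SVP. For these two saddle points, the two members are about the same in the mean share of their change in bond order that the two forming bonds have made, the charge on C2, the charge on C9, the charge on C4, the charge on O5 and the synchronicity, all at the transition state. As for the place of the saddle point along the path, the transition state is central in both members.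

At the end of the step stand `C1=CC[C@@H](Cc2ccoc2)OC1` and `CN(C)C(=O)C[C@@H]1CC=CCO1`. For these two ring products, the reaction energy in electronic energy between the separate, relaxed molecules of the two sides at ωB97M-V/def2-TZVP//B3LYP-D3(BJ)/def2-SVP in the gas phase for the dimethylcarbamoyl member, -28.3 kcal/mol, and that for the 3-furyl member, -27.7 kcal/mol, are about the same.

A last pair of barriers goes on the board: the barrier in electronic energy above the separated molecules at B3LYP-D3(BJ)/def2-SVP in the gas phase for the 3-furyl member, 20.1 kcal/mol, is higher than that for the dimethylcarbamoyl member, 17.2 kcal/mol.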